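How high is the barrier when this copper complex takes on an aryl bromide? That is what I want from these notes, and the drawing comes first. The partners are a bromopyrazine amide with a methylthiazole on its amide nitrogen and a copper methoxide complex: `Cc1csc(NC(=O)c2cnc[c:4]([Br:1])n2)n1.[Cu:2]<-1(<-[n]2c(-c3[n]1cccc3)cccc2)[O:3]C>>[Cu:2]<-1([Br:1])(<-[n]2c(cccc2)-c2[n]1cccc2)([c:4]1cncc(C(=O)Nc2scc(C)n2)n1)[O:3]C`. The step is the cleavage of an aryl-halogen bond at a neutral copper complex, an oxidative addition.

Start with the metal. At the start Cu2 bears bipyridine and methoxide. Both ring nitrogens of the bipyridine hold Cu2, and O3 is the methoxide oxygen, with its methyl group at the far end. The origin of both geometries and energies is OrbMol v2, a neural network potential.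

Now the organic partner. C4 is a carbon of the pyrazine ring, it carries Br1, and it has a ring nitrogen as a neighbour. That same ring nitrogen has the amide-bearing carbon on its other side, and the amide leads out to the methylthiazole. Which atoms move? As the drawing has it, Cu2-C4 and Cu2-Br1 form while C4-Br1 breaks. In the end drawing the bipyridine and O3 are still on Cu2, and the amide and the methylthiazole look as they did at the start.

The drawing leaves a few things open. Do the partners start as separate molecules or as a single unit? The two molecules form a single complex at the start. Does the pyrazine already touch the metal in that unit? The aryl halide is not yet bound to Cu2 at the start, and its approach is part of the climb. Which spin state goes with this copper? All three points were treated as singlets.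

What does the geometry do along the way? C4-Br1 is 1.89 Å before the step, 2.08 Å at the saddle and 2.93 Å after the step. And on the metal side? Cu2-C4 moves from 2.09 Å in the transition state to 1.88 Å after the step. Cu2-Br1 runs from 2.39 Å in the transition state to 2.30 Å after the step. What about the methoxide? Cu2-O3 is 1.89 Å at the saddle and 1.83 Å after the step. How do the angles at Cu2 go? The angle C4-Cu2-Br1 moves from 55° at the saddle point to 88° after the step. The angle O3-Cu2-C4 passes from 97° at the saddle point to 86° after the step.

Now the energies. OrbMol v2 aims to copy ωB97M-V/def2-TZVPD, and a small network trained at this level on like steps corrected the electronic energies. The electronic energies hold no zero-point energy. Gas-phase electronic energy is meant, measured from the starting form, where nothing else is named. Back to the opening question: the step takes a climb of 16.7 kcal/mol in electronic energy to the saddle point and has a free energy barrier of 16.4 kcal/mol at 298 K and one atmosphere (low modes after Grimme). One conformer and arrangement of the partners was followed, and a lower one may exist. Where does the step end? Counted from the start, the final form is 2.3 kcal/mol higher in electronic energy. Thermal terms were taken from the potential without the correction. The free energy of the step at 298 K comes to 2.3 kcal/mol. Copper holds one nitrogen of the chelating ligand only loosely at the end of this step.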